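Which groups sit at the reacting atoms of this ester, and which bonds differ between its two sides?

Read the groups off the drawing: `CCO[C:1](=[O:7])[CH2:5][SiH:9](C)C>>CCO[C:1]([O:7][SiH:9](C)C)=[CH2:5]`.

As drawn, from left to right, this step is a 1,3-shift of a silyl group from carbon to oxygen.

The molecule on the left is an ethyl ester. Its carbonyl carbon is C1, double-bonded to O7 and carrying the ethoxy group. Beside C1 stands C5, a methylene carbon, and C5 bears a dimethylsilyl group through Si9, which has two methyl groups and one hydrogen.

The molecule on the right is a silyl ketene acetal. In it C5 is a methylene end, C1 carries two oxygens, that of the ethoxy group and O7, and O7 bears Si9.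

Si9-O7 is the new bond on the product side, and Si9-C5 is gone: Si9 passes from C5 to O7. C5-C1 rises to a double bond, and C1-O7 drops to a single bond.

The two levels differ in how the energy is computed, not in the structures: the geometries are those of B3LYP-D3(BJ)/def2-SVP; each reaction energy is taken between the reactant and the product, each at its lowest located minimum; the energies are electronic, in the gas phase. At M06-2X/def2-TZVP this step's reaction energy is 0.7 kcal/mol; at ωB97M-V/def2-TZVP it is 3.6 kcal/mol: a shift of +2.9 kcal/mol. Within the class, over 203 counted steps, shifts run from +2.5 kcal/mol to +3.4 kcal/mol in eight cases of ten, with a median of +2.9 kcal/mol; among those counted, this step lies inside that span. On a further step of the class, the reaction energy at ωB97M-V/def2-TZVP is estimated as the one at M06-2X/def2-TZVP plus 2.9 kcal/mol, allowing 0.5 kcal/mol, that span's farthest reach from its median; the margin is on the shift between the two levels alone, not on how accurate either level is. On this step 0.7 kcal/mol plus 2.9 kcal/mol gives 3.6 kcal/mol, which is the value computed at ωB97M-V/def2-TZVP to the tenth.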